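Which bonds change in the step `C[C:1](=O)[O:5]/[CH:8]=[CH:9]\[CH:4]=[N:2]\c1ccoc1>>C[C:1](=O)[N:2](c1ccoc1)/[CH:4]=[CH:9]\[CH:8]=[O:5]`, and how high is its barrier? As drawn, from left to right, this step is a 1,5-shift of an acyl group from oxygen to nitrogen. In the reactant, C1 is the carbonyl carbon of an acetyl group: it bears a methyl group and a carbonyl oxygen, and a single bond joins it to the ester oxygen O5. O5 is bonded to C8, and C8 carries a carbon-carbon double bond to C9. C9 is joined by a single bond to C4, and C4 carries the imine double bond to N2. N2 bears a furan ring, attached through a ring carbon that has no bond to the ring oxygen. The bond N2-C1 forms and the bond O5-C1 breaks. C8-O5 rises to a double bond, and C4-C9 rises to a double bond. N2-C4 drops to a single bond, and C9-C8 drops to a single bond. The product is an amide and an aldehyde in one chain: N2 now bears the acetyl group, the furan ring and C4, and O5 is the aldehyde oxygen on C8. Both barriers are electronic energies in the gas phase, counted from the reactant at its lowest located minimum, on geometries from B3LYP-D3(BJ)/def2-SVP. -4.3 kcal/mol: by so much this step's barrier moves from B3LYP/def2-SVP, 17.8 kcal/mol, to B3LYP-D3(BJ)/def2-SVP, 13.5 kcal/mol. Eight of ten of the 146 steps of its class computed alike show a move between -4.8 kcal/mol and -0.8 kcal/mol, with a median of -3.3 kcal/mol: this step lies inside that span. The barrier at B3LYP-D3(BJ)/def2-SVP of a next step computed alike is estimated by its barrier at B3LYP/def2-SVP with the class's median added, give or take 2.5 kcal/mol: it held in eight of ten or more of these steps. With nothing added this step's barrier at B3LYP/def2-SVP lies 4.3 kcal/mol from the one at B3LYP-D3(BJ)/def2-SVP; the class's median brings it to 14.5 kcal/mol, which is 1.0 kcal/mol off: within the allowance. This step belongs to the 146 steps counted.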